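`C[B:6](C)[O:1][C:5](C(F)F)=[CH2:2].[CH2:3]=[O:8]>>C[B:6](C)[O:8][CH2:3][CH2:2][C:5](C(F)F)=[O:1]`

`C[B:6](C)[O:1][C:5](c1cccc(F)c1)=[CH2:2].[CH2:3]=[O:8]>>C[B:6](C)[O:8][CH2:3][CH2:2][C:5](c1cccc(F)c1)=[O:1]`

The pair shown is made of two reactions of a single class: each time, from left to right as drawn, an aldol addition of a boron enolate to an aldehyde over a ring of six in which boron passes from the enolate's oxygen to the aldehyde's.

A single group separates the two reactions: C5 carries a difluoromethyl group in the difluoromethyl member and a 3-fluorophenyl group in the 3-fluorophenyl member. In the difluoromethyl member, the atom bonded to C5 is a carbon bearing two fluorines and one hydrogen; in the 3-fluorophenyl member, it is a carbon of a benzene ring that has fluorine at the meta position. The left-hand side of each reaction holds two molecules. One is the boron enolate: the methylene carbon C2 is double-bonded to C5, and C5 bears O1, which is bonded to B6 with its two methyl groups. The other is the aldehyde, in which the methylene carbon C3 is double-bonded to O8. The right-hand side of each reaction holds one open-chain molecule, with the chain running B6, O8, C3, C2, C5, and with O1 double-bonded to C5 as the oxygen of a ketone. New on the right-hand side are C2-C3 and B6-O8, and O1-B6 is gone. C2-C5 drops to a single bond, O8-C3 drops to a single bond, and C5-O1 rises to a double bond. The changed group is bonded to C5 on both sides, and C5 is itself an atom whose bonds change: an alkene carbon on the left-hand side, the ketone's carbonyl carbon on the right-hand side.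

Either member's reaction energy is a difference between the separate, relaxed molecules of the two sides: right-hand side less left-hand side; reactants and products keep the structures optimised at B3LYP-D3(BJ)/def2-SVP, at whichever level their energy is computed; what is compared throughout is the electronic reaction energy in the gas phase; lower means more negative or less positive, and a lower member is named only where the two differ by more than 1.0 kcal/mol. At B3LYP-D3(BJ)/def2-SVP, -32.7 kcal/mol is computed as the reaction energy of the difluoromethyl member, -36.7 kcal/mol as that of the 3-fluorophenyl member: the 3-fluorophenyl member is lower in reaction energy by 4.0 kcal/mol. At ωB97M-V/def2-TZVP the difluoromethyl member shows a reaction energy of -31.9 kcal/mol, the 3-fluorophenyl member one of -34.7 kcal/mol; the 3-fluorophenyl member's reaction energy is the lower of the two, by 2.8 kcal/mol. The difference, the 3-fluorophenyl member's reaction energy less the difluoromethyl member's, is itself a reaction energy: that of a formal exchange, the 3-fluorophenyl member's reaction run forwards and the difluoromethyl member's run backwards. On going from B3LYP-D3(BJ)/def2-SVP to ωB97M-V/def2-TZVP the reaction energy of the difluoromethyl member shifts by +0.8 kcal/mol, the one of the 3-fluorophenyl member by +2.0 kcal/mol; the difference between the two changes by 1.2 kcal/mol, from -4.0 kcal/mol to -2.8 kcal/mol. For 43 counted pairs from 38 reactions of the class, the median shift of a reaction energy is 1.4 kcal/mol in size, the median change of a difference 0.3 kcal/mol; eight in ten differences change by 0.8 kcal/mol or less; a lower member can be named at B3LYP-D3(BJ)/def2-SVP in 29 pairs: at ωB97M-V/def2-TZVP the same member is lower in 27, the other in none, and the call is too close in 2; this pair is one of the pairs counted for the class. If a pair is a new one of this class, the difference at ωB97M-V/def2-TZVP can be put equal to the one at B3LYP-D3(BJ)/def2-SVP, a rule that is off by 0.8 kcal/mol or less eight times out of ten; in 27 of the 29 ranked pairs the lower member stays the same; for a single reaction energy the median shift is 1.4 kcal/mol: at least twice a difference's 0.3 kcal/mol; the counts compare one setting with the other and give no verdict on either level. This pair: a change of 1.2 kcal/mol in the difference, outside the 0.8 kcal/mol that covers eight pairs in ten; and the 3-fluorophenyl member keeps the lower reaction energy from B3LYP-D3(BJ)/def2-SVP to ωB97M-V/def2-TZVP.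

How often such an estimate holds was counted on some computed cases of the class; for further cases it may hold less often.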